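`COc1ccc([CH:2]=[N+:4]=[N-:1])cc1.Br[C:8]#[CH:9]`

Start with the ring of five reacting atoms at the saddle point, where every bond of this step changes: C2, N4, N1, C8 and C9. Where do these atoms come from? Here is the step as drawn: `COc1ccc([CH:2]=[N+:4]=[N-:1])cc1.Br[C:8]#[CH:9]>>COc1ccc([C@@H:2]2[N:4]=[N:1][C:8](Br)=[CH:9]2)cc1`. As drawn, from left to right, this step is a 1,3-dipolar cycloaddition of a diazo compound to an alkyne.

Now take the left side one molecule at a time, and keep your eye on the labels. What is the first molecule? It is `COc1ccc([CH:2]=[N+:4]=[N-:1])cc1`, and three of the ring atoms belong to it, in a chain: C2, then N4, then N1. C2 is joined to N4 by a double bond, and N4 to N1 by another. The formal charges stand on the two nitrogens: plus on the central atom N4, minus on the end atom N1.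

What does C2 carry? It bears one hydrogen and a benzene ring. That benzene ring has a methoxy group at the para position, so the methoxy group stands on the ring and away from the reacting atoms.

The second molecule is `[CH:9]#[C:8]Br`, a terminal alkyne with just two carbons, and it supplies the other two ring atoms. C8 carries the bromine, C9 carries a hydrogen, and a triple bond joins them.

What happens between the two sides? Two bonds form: C2-C9 joins the diazo carbon to the hydrogen-bearing alkyne carbon, and N1-C8 joins the end nitrogen to the bromine-bearing alkyne carbon. No bond breaks. C2-N4 drops to a single bond. C9-C8 is a triple bond on the left and a double bond on the right. N4-N1 is drawn as a double bond on both sides.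

What do you have on the right, then? The product is `COc1ccc([C@H:2]2[CH:9]=[C:8](Br)[N:1]=[N:4]2)cc1`, a neutral molecule with a five-membered ring of three carbons and two nitrogens. Walk around that ring and you meet C2, which now carries its hydrogen, the methoxy-bearing benzene ring, N4 and C9. Next to it, N4 and N1 stand side by side. C8 holds the bromine and is bonded to N1, and C9 keeps its hydrogen and is bonded to C2.

At B3LYP-D3(BJ)/def2-SVP in the gas phase: electronic energies, counted from the complex of the two partners; a bond's progress is the share made of its change in Wiberg bond order between the path's two ends. 15.9 kcal/mol up to the saddle point, -49.2 kcal/mol from end to end of the path. At the saddle point C2-C9 measures 2.28 Å (bond order 0.27) and N1-C8 measures 2.34 Å (bond order 0.23). There the two forming bonds have come 24% of their way on the mean; in its class, 233 steps computed alike, the median is 27% and eight of ten lie between 23% and 30%: this step lies at the lower edge of that span, within a point of its end. Of these steps the half with a reaction energy of -44.0 kcal/mol or under has its saddle points at a median of 25%, the other half at 28%: in this class the bonds have come less far at the saddle points of the more downhill steps; this step is of the more downhill half. Beside two other classes computed alike, from the most downhill on, each with its median reaction energy and the median of how far the bonds have come at its saddle points: this step's class, 233 steps: -44.0 kcal/mol, 27%; a 1,3-dipolar cycloaddition of an azimine to an alkene, 45 steps: -26.9 kcal/mol, 39%; a Diels-Alder reaction of an azine with an alkene, 210 steps: -7.0 kcal/mol, 42%. In this step's class the bonds have come within 4 points of the class's median in eight of ten or more of the steps: so much to allow for on a next step of the class; less far the more downhill that next step is. At the more reliable ωB97M-V/def2-TZVP the median reaction energy for the Diels-Alder reaction of an azine with an alkene would be about -13 kcal/mol in place of -7.0 kcal/mol.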